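`C/[N+:3]([CH2-:2])=[CH:7]\[C:1](C)=O.c1cc(C[C:6]#[CH:5])co1`

I start with what is drawn. One partner is `[CH2-:2]/[N+:3](C)=[CH:7]/[C:1](C)=[O:10]`, and it is the same in both reactions. N3 stands in the middle of it. C2 is a bare methylene end on N3. C7 is the other end, and it carries the acetyl group through C1. The other partner is a terminal alkyne, with C5 as its hydrogen-bearing end and C6 as its inner carbon. In the 3-furyl member that partner is `C#CCc1ccoc1`. In the methoxycarbonyloxy member it is `C#CCOC(=O)OC`. I write out one reaction: `C/[N+:3]([CH2-:2])=[CH:7]\[C:1](C)=O.c1cc(C[C:6]#[CH:5])co1>>C[N:3]1[CH2:2][C:6](Cc2ccoc2)=[CH:5][C@@H:7]1[C:1](C)=O`. Two bonds form, C7-C5 and C2-C6. C5-C6 drops to a double bond, and N3-C7 drops to a single bond. The product holds a five-membered ring.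

Where is the change? C6 bears a methylene in both partners, and the varied group hangs on that methylene. It sits on no reacting atom. It stands one carbon away from C6.

From the structures one would expect that methylene to cut off conjugation with the triple bond. The forecaster reasoned that only inductive and through-space effects would remain. It thought the oxygen of the methoxycarbonyloxy group would pull slightly on the alkyne and favour attack by the other partner. It expected the 3-furyl group to behave much like a plain alkyl chain. It expected the furan ring to gain some dispersion contact in the transition state. The forecaster judged that this contact would be of comparable size to the polar contacts of the methoxycarbonyloxy group. The forecaster concluded that the two barriers would lie very close, with a slight lean toward the methoxycarbonyloxy member too small to count as distinct.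

Unless something else is named, an energy here is an electronic energy at ωB97M-V/def2-TZVP on geometries from B3LYP-D3(BJ)/def2-SVP in the gas phase and a barrier is counted from the separated molecules. On the pair of barriers: the blind forecast that the two barriers would come out about the same does not hold: the barrier in electronic energy above the separated molecules at ωB97M-V/def2-TZVP//B3LYP-D3(BJ)/def2-SVP in the gas phase for the 3-furyl member, 3.8 kcal/mol, is higher than that for the methoxycarbonyloxy member, 2.6 kcal/mol. The blind forecast of 0.6 kcal/mol for the gap between the two barriers in electronic energy above the separated molecules at ωB97M-V/def2-TZVP//B3LYP-D3(BJ)/def2-SVP in the gas phase came out 0.6 kcal/mol too small. In the calculation, the barrier in electronic energy above the separated molecules at ωB97M-V/def2-TZVP//B3LYP-D3(BJ)/def2-SVP in the gas phase of the 3-furyl member lies 1.2 kcal/mol above that of the methoxycarbonyloxy member.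

Now I look at each transition state. The varied group hangs on the carbon next to C6. The bond to ask about now is C2-C6. C2-C6 at the transition state of the methoxycarbonyloxy member, 2.37 Å, is longer than that bond at the transition state of the 3-furyl member, 2.29 Å. The other forming bond is C7-C5. The 3-furyl member shows C7-C5 at 2.47 Å at the transition state of the 3-furyl member. The methoxycarbonyloxy member shows C7-C5 at 2.44 Å at the transition state of the methoxycarbonyloxy member.

How far have the two bonds come? The bond orders are of Wiberg's kind, in the IAO basis, at B3LYP-D3(BJ)/def2-SVP. The mean share of their change in bond order that the two forming bonds have made at the transition state of the methoxycarbonyloxy member, 23%, and that at the transition state of the 3-furyl member, 24%, are about the same. At the transition state of the methoxycarbonyloxy member, C2-C6 and C7-C5 are about equally far along. The transition state is early in both members.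

How evenly do they change? The synchronicity at the transition state of the methoxycarbonyloxy member, 0.96, is larger than that at the transition state of the 3-furyl member, 0.89.

Where does the step end? The reaction energy in electronic energy between the separate, relaxed molecules of the two sides at ωB97M-V/def2-TZVP//B3LYP-D3(BJ)/def2-SVP in the gas phase for the methoxycarbonyloxy member, -77.9 kcal/mol, is lower than that for the 3-furyl member, -76.7 kcal/mol.

I check the geometry's own level as well. The barrier in electronic energy above the separated molecules at B3LYP-D3(BJ)/def2-SVP in the gas phase for the methoxycarbonyloxy member, -0.1 kcal/mol, and that for the 3-furyl member, 0.7 kcal/mol, are about the same.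

Does the C2-C6 distance at the transition state go along with the barrier here?

In this pair the lower barrier in electronic energy above the separated molecules at ωB97M-V/def2-TZVP//B3LYP-D3(BJ)/def2-SVP in the gas phase goes with the longer C2-C6 distance at the transition state.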